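Let us start with what stands on the board. We have `[CH2:4]=[CH2:5]`, two methylene ends joined by a double bond, and `[H]/N=[C:7]1/NC(=O)[CH:9]1[OH:3]`, a ring of four atoms as drawn. In that ring C7 carries the exocyclic imine nitrogen and sits beside the ring nitrogen; C9 sits next to the ring carbonyl carbon and bears the hydroxyl group, O3 with H3. The product is `[H]/N=[C:7](/NC(=O)[CH:9]=[O:3])[CH2:5][CH3:4]`, an open chain.

Reading across, we list the changes. C5-C7 forms and C4-H3 forms, so the alkene ends up as an ethyl group on C7. O3-H3 breaks and C7-C9 breaks, which opens the small ring. C9-O3 rises to a double bond, giving the aldehyde end, and C5-C4 drops to a single bond. At the saddle point the reacting atoms form a ring of six atoms: C4, C5, C7, C9, O3 and H3.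

The saddle point and the minima on both sides were optimised at B3LYP-D3(BJ)/def2-SVP; every other level is a single point on those structures. What is open for us is this: how high is the barrier, and how does the number differ between these levels for this one saddle point?

We fix the convention before any energy: barriers are counted from the separated molecules; unless something else is named they are given in electronic energy, in the gas phase, at B3LYP-D3(BJ)/def2-SVP.

We begin with the dispersion term: at B3LYP-D3(BJ)/def2-SVP, in electronic energy, the D3(BJ) dispersion term lowers the barrier, counted from the separated molecules, by 5.8 kcal/mol.

Next we turn to the remaining level on the board: set against B3LYP-D3(BJ)/def2-SVP, ωB97M-V/def2-TZVP//B3LYP-D3(BJ)/def2-SVP raises the barrier, counted from the separated molecules, by 12.2 kcal/mol, both in electronic energy in the gas phase.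

Now the barriers themselves, written side by side: keeping the structures of the saddle point and of the minima on both sides as B3LYP-D3(BJ)/def2-SVP gave them, the barrier in electronic energy above the separated molecules in the gas phase is 47.7 kcal/mol at B3LYP-D3(BJ)/def2-SVP, 53.5 kcal/mol at B3LYP/def2-SVP and 59.8 kcal/mol at ωB97M-V/def2-TZVP.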